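In `COc1cccc(/[CH:1]=[CH:5]/[CH2:7][O:9][C:2]#[N:6])c1>>COc1cccc([C@@H:1]([CH:5]=[CH2:7])[N:6]=[C:2]=[O:9])c1`, N6-C1 forms. O9-C7 breaks. The step drawn here, read from left to right, is a [3,3]-sigmatropic rearrangement of an allylic cyanate or thiocyanate to an isocyanate or isothiocyanate. The reactant is an allylic cyanate. Its double bond joins C1 and C5 and is drawn trans. C1 carries one hydrogen and a benzene ring with a methoxy group meta to the chain. C5 carries one hydrogen and is joined to C7, a methylene carbon. C7 is bonded to O9, and O9 to C2, the carbon of the cyano group, whose nitrogen is N6. The product is an allylic isocyanate, in which N6, C2 and O9 make up the isocyanate group. Its C1 is a stereocentre, drawn with one configuration, and carries the benzene ring, one hydrogen, N6 and C5. C5-C1 drops to a single bond. C7-C5 rises to a double bond, and C7 becomes the methylene end of a vinyl group. C2-O9 rises to a double bond, and N6-C2, triple in the reactant, drops to a double bond. At the transition state the reacting atoms form a ring of six atoms. All energies are electronic energies in the gas phase; each reaction energy is taken between the reactant and the product, each at its lowest located minimum; only the level of the energy changes: the geometries are those of B3LYP-D3(BJ)/def2-SVP. This step's reaction energy is -26.5 kcal/mol at B3LYP-D3(BJ)/def2-SVP and -24.4 kcal/mol at ωB97M-V/def2-TZVP; that is a shift of +2.1 kcal/mol. For this class (378 counted steps), shifts run from +2.3 kcal/mol to +8.8 kcal/mol in eight cases of ten, with a median of +5.6 kcal/mol; this step, one of those counted, lies under that span. Given a further step of the class, add 5.6 kcal/mol to the value at B3LYP-D3(BJ)/def2-SVP, and the result estimates its reaction energy at ωB97M-V/def2-TZVP, usually to within 3.3 kcal/mol (how far the span above reaches from its median); such a margin covers the move from one level to the other and says nothing of the error left at the second. For this step the rule yields -26.5 kcal/mol plus 5.6 kcal/mol, that is -20.9 kcal/mol; at ωB97M-V/def2-TZVP the calculation gives -24.4 kcal/mol; the difference, 3.5 kcal/mol, is outside the margin.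

How often such an estimate holds was counted on some computed cases of the class; for further cases it may hold less often.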